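`C=C/[CH:7]=[N+:5](/C)[CH2-:3].N#CC[CH:9]=[CH2:8]`

Start with the bonds that have to be made, C7-C8 and C3-C9, in the reaction `C=C/[CH:7]=[N+:5](/C)[CH2-:3].N#CC[CH:9]=[CH2:8]>>C=C[C@@H:7]1[N:5](C)[CH2:3][C@@H:9](CC#N)[CH2:8]1`. What has to be broken? No bond goes outright: C7-N5 drops to a single bond and C8-C9 drops to a single bond, and that is all the drawing asks of those two.

Now read the two partners, as you would at the board. In `C=C/[CH:7]=[N+:5](/C)[CH2-:3]` you have a chain of three atoms that matter: C3, a methylene end with a formal negative charge; N5, with a formal positive charge and a methyl group; and C7, joined to N5 by a double bond and carrying a vinyl group. In `N#CC[CH:9]=[CH2:8]`, C8 is a methylene end, double-bonded to C9, and C9 carries a methylene group with the cyano group on it.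

Which atom joins which? C7 takes C8, and C3 takes C9. Follow the atoms round: N5, C3, C9, C8, C7, and back to N5. The product `C=C[C@H:7]1[CH2:8][C@H:9](CC#N)[CH2:3][N:5]1C` is a ring of five atoms, one nitrogen and four carbons. The vinyl group stays on C7, the methyl group on N5, and the side chain with the cyano group on C9.

The step drawn here, read from left to right, is a 1,3-dipolar cycloaddition of an azomethine ylide to an alkene. At the transition state the reacting atoms form a ring of five atoms, and the shape is endo.

So you have three questions to carry along the path. Where does the transition state lie? How high is it? And do the two new bonds change together or one after the other?

Two conventions for what comes. For the energies, barriers are counted from the complex of the two partners; unless something else is named they are given in electronic energy, in the gas phase, at B3LYP-D3(BJ)/def2-SVP. By bond order is meant the Wiberg bond order in the IAO basis.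

Let us walk. Put your eye on the gap between C7 and C8 and on the gap between C3 and C9, the two places where new bonds will stand. 25% into the stretch of the path in which the bonds change, the electronic energy at B3LYP-D3(BJ)/def2-SVP in the gas phase stands at 4.5 kcal/mol above the complex of the two partners; C7-C8 is 2.58 Å long (bond order 0.17), C3-C9 is 2.48 Å long (0.20).

Move on to the top of the climb. Where does it stand? The transition state comes at 36% of the stretch of the path in which the bonds change. Judged by how far the bond changes have come, the transition state is early.

How high is it? This saddle point has a barrier of 5.2 kcal/mol in electronic energy above the complex of the two partners at B3LYP-D3(BJ)/def2-SVP in the gas phase. Beside it stands a barrier of 5.8 kcal/mol in electronic energy above the complex of the two partners at ωB97M-V/def2-TZVP//B3LYP-D3(BJ)/def2-SVP in the gas phase.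

And the two new bonds, do they change together or one after the other? Along the path the bonds change in one stage. Take the two bonds by their midpoints. C7-C8 reaches half of its change at 55% of the stretch of the path in which the bonds change, and C3-C9 reaches half of its change at 50% of that stretch.

Go on along the path and look at the same two pairs of atoms once more. What do you find in the ring now? 98% into the stretch of the path in which the bonds change, the electronic energy at B3LYP-D3(BJ)/def2-SVP in the gas phase stands at 39.6 kcal/mol below the complex of the two partners; C7-C8 is 1.70 Å long (bond order 0.91), C3-C9 is 1.60 Å long (0.95). The point at 98% of that stretch is not the path's end: its energy stands 14.1 kcal/mol above the minimum at the product end of the path. The step has a reaction energy in electronic energy between the minima at the two ends of the path at B3LYP-D3(BJ)/def2-SVP in the gas phase that comes to -53.7 kcal/mol. For steps of this kind the more reliable ωB97M-V/def2-TZVP puts the reaction energy about 9 kcal/mol lower than B3LYP-D3(BJ)/def2-SVP does, which would make it about -63 kcal/mol for this step.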